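The starting molecule `O=[CH:6][O:4][CH:9]=O` has one central oxygen, O4, that links two formyl groups. C6 carries a carbonyl oxygen and a hydrogen of its own. C9 carries a carbonyl oxygen and the hydrogen H9. The two carbons are joined only through O4.

What must happen for `O=C=O` and `C=O` to come out of this? The whole change is `O=[CH:6][O:4][CH:9]=O>>O=[C:9]=[O:4].O=[CH2:6]`. H9 leaves its carbon, so C9-H9 breaks. It ends on the other formyl carbon, so C6-H9 forms. The link between the two fragments goes as well: C6-O4 breaks. O4 stays with C9, and C9-O4 rises to a double bond.

Which atoms take part at the saddle point? They are C6, O4, C9 and H9, and at the saddle point these reacting atoms form a ring of four atoms. The saddle point and the minima on both sides of it were optimised at B3LYP-D3(BJ)/def2-SVP in the gas phase.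

How high is the barrier of this hydrogen transfer, and how does the number depend on the level that is asked? A convention is needed at this point: what follows is electronic energy at B3LYP-D3(BJ)/def2-SVP in the gas phase wherever nothing else is named, with each barrier counted from the minimum at the reactant end of the path. The geometry's own level has a barrier in electronic energy above the minimum at the reactant end of the path at B3LYP-D3(BJ)/def2-SVP in the gas phase that comes to 53.4 kcal/mol. Single points on the same structures answer the rest of the question. Leaving the dispersion term out, the calculation finds a barrier in electronic energy above the minimum at the reactant end of the path at B3LYP/def2-SVP//B3LYP-D3(BJ)/def2-SVP in the gas phase that comes to 53.6 kcal/mol. The next level in the series gives a barrier in electronic energy above the minimum at the reactant end of the path at M06-2X/def2-TZVP//B3LYP-D3(BJ)/def2-SVP in the gas phase that comes to 59.7 kcal/mol. The remaining one yields a barrier in electronic energy above the minimum at the reactant end of the path at ωB97M-V/def2-TZVP//B3LYP-D3(BJ)/def2-SVP in the gas phase that comes to 56.8 kcal/mol.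

Where do the products lie against the reactant? Between the two ends of the path the geometry's own level has a -5.7 kcal/mol reaction energy in electronic energy between the minima at the two ends of the path at B3LYP-D3(BJ)/def2-SVP in the gas phase. The same question put with the dispersion term left out returns a -6.2 kcal/mol reaction energy in electronic energy between the minima at the two ends of the path at B3LYP/def2-SVP//B3LYP-D3(BJ)/def2-SVP in the gas phase. Then comes a -5.1 kcal/mol reaction energy in electronic energy between the minima at the two ends of the path at M06-2X/def2-TZVP//B3LYP-D3(BJ)/def2-SVP in the gas phase. The series closes with a -6.3 kcal/mol reaction energy in electronic energy between the minima at the two ends of the path at ωB97M-V/def2-TZVP//B3LYP-D3(BJ)/def2-SVP in the gas phase.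

What does each change of level do to the barrier, counted against the geometry's own level? As for the dispersion term, at B3LYP-D3(BJ)/def2-SVP, in electronic energy, the D3(BJ) dispersion term moves the barrier, counted from the minimum at the reactant end of the path, by 0.2 kcal/mol, which counts as about the same. For the next level, going from B3LYP-D3(BJ)/def2-SVP to M06-2X/def2-TZVP//B3LYP-D3(BJ)/def2-SVP, in electronic energy in the gas phase, raises the barrier, counted from the minimum at the reactant end of the path, by 6.3 kcal/mol. For the one that remains, going from B3LYP-D3(BJ)/def2-SVP to ωB97M-V/def2-TZVP//B3LYP-D3(BJ)/def2-SVP, in electronic energy in the gas phase, raises the barrier, counted from the minimum at the reactant end of the path, by 3.4 kcal/mol.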